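Bonds to make and break in `CC(C)[SiH2:8][C:6](C)=[O:3]>>CC(C)[SiH2:8][O:3][C:6]C`: Si8-O3 forms, Si8-C6 breaks. The step drawn here, read from left to right, is a 1,2-shift of silicon from carbon to oxygen in an acylsilane. Left side: the reactant has C6 as its carbonyl carbon, and C6 carries a methyl group, a double bond to O3 and the single bond to Si8. Si8 carries two hydrogens and an isopropyl group. O3 is bonded to C6 alone there. Right side: C6-O3 drops to a single bond. C6 ends up with two bonds, to O3 and to its methyl carbon, with no hydrogen on it and no formal charge, so the product is a carbene, a siloxycarbene to give it a name. O3 has two single bonds, one to C6 and one to Si8, and bridges the two. Every barrier is taken from the reactant at its lowest located minimum; nothing was optimised in a solvent model: the gas-phase geometries are kept, and the energy in such a model is computed on them as they are; barriers are told in electronic energy, at B3LYP-D3(BJ)/def2-SVP. This step's barrier is 36.6 kcal/mol in the gas phase and 36.8 kcal/mol in a conductor-like polarizable continuum model of toluene, a shift of +0.2 kcal/mol with the change of medium. In the class as counted, 105 steps, the shifts centre on a median of +0.5 kcal/mol, with eight of ten inside +0.1 kcal/mol to +0.9 kcal/mol; this step is one of the counted; it lies within that span. With a further step of the class in view, the estimate of the barrier in the conductor-like model of toluene is the value in the gas phase plus 0.5 kcal/mol, plus or minus 0.4 kcal/mol (so far does the span reach from its median); the margin takes up the spread of the shift: how near a continuum model comes to a real solvent is another matter; at 0.4 kcal/mol the margin is over half of the median's 0.5 kcal/mol: the rule says which way the barrier shifts rather than how far. Carried out on this step, the rule gives 36.6 kcal/mol plus 0.5 kcal/mol, that is 37.1 kcal/mol, while the conductor-like model of toluene gives 36.8 kcal/mol, and that leaves 0.3 kcal/mol, inside the margin; the barrier in the gas phase, left as it is, lies 0.2 kcal/mol from the value computed in the conductor-like model of toluene: nearer than the rule's estimate. On the same geometries the more reliable ωB97M-V/def2-TZVP gives this step a gas-phase barrier of 29.3 kcal/mol.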